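Which bonds must be made and broken in `Fc1ccc([N:5]=[N+:3]=[N-:4])cc1.N#CC[CH:6]=[CH2:9]>>N#CC[C@H:6]1[N:4]=[N:3][N:5](c2ccc(F)cc2)[CH2:9]1`, and where does the barrier of this step stand among those of its class? As drawn, from left to right, this step is a 1,3-dipolar cycloaddition of an azide to an alkene. Two bonds have to be made, N5-C9 and N4-C6. Nothing has to be broken outright: N5-N3 drops to a single bond, and C9-C6 drops to a single bond. The azide is para-fluorophenyl azide: a benzene ring carries fluorine at one position and, opposite it, a chain of three nitrogens, in which N5 is bonded to the ring, N3 is the central atom with a formal positive charge, and N4 is the terminal atom with a formal negative charge. The alkene has its double bond between C6 and C9. C9 is a methylene end with two hydrogens. C6 bears one hydrogen and a cyanomethyl group, a methylene linked to the cyano group. In the product N5, with its aryl group, is bonded to the methylene end C9, and the terminal N4 is bonded to C6, the carbon with the cyanomethyl group. C6, N4, N3, N5 and C9 make up a five-membered ring with a double bond between N4 and N3, and the nitrogens carry no formal charge. C6 is a stereocentre in the product, drawn as a single configuration. No structure was relaxed in a solvent model: each such model acts on the gas-phase geometries as they are; the zero of every barrier is the separated molecules; barriers are told in electronic energy, at B3LYP-D3(BJ)/def2-SVP. This step's barrier is 13.8 kcal/mol in a conductor-like polarizable continuum model of acetonitrile and 12.2 kcal/mol in the SMD (solvation model based on density) continuum model of acetonitrile: a change of -1.6 kcal/mol. With 647 steps of this class counted, this change of model moves the barrier by -1.4 kcal/mol in the median; -1.7 kcal/mol to -1.0 kcal/mol covers eight of ten steps; this step, itself counted, lies within that span. For a further step that belongs to this class, the barrier in the conductor-like model of acetonitrile less 1.4 kcal/mol serves as the estimate of the one in the SMD model of acetonitrile; the margin that goes with the estimate is 0.4 kcal/mol, the span's greatest distance from the median; the margin takes up the spread of the shift: how near a continuum model comes to a real solvent is another matter. Taking this step as the case, 13.8 kcal/mol less 1.4 kcal/mol is 12.4 kcal/mol; computed in the SMD model of acetonitrile, the barrier is 12.2 kcal/mol, a distance of 0.2 kcal/mol, inside the margin; without the 1.4 kcal/mol of the rule the gap is 1.6 kcal/mol.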